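`[CH3:6][OH:3].CC(C)(c1ccccn1)[CH:4]=[O:9]`

Two new bonds have to be made here, H6-C4 and H3-O9, and two have to be broken, H6-C6 and O3-H3. Both hydrogens change owners: H6 goes from C6 to C4, and H3 goes from O3 to O9. The reaction as drawn is `[CH3:6][OH:3].CC(C)(c1ccccn1)[CH:4]=[O:9]>>[CH2:6]=[O:3].CC(C)(c1ccccn1)[CH2:4][OH:9]`. The step drawn here, read from left to right, is an uncatalysed transfer of two hydrogens from an alcohol to a carbonyl group.

Take the left side of the drawing. In the alcohol, C6 carries H6 and is bonded to O3, and O3 carries H3. The other partner is an aldehyde. Its carbon C4 has a double bond to O9 and is joined to a quaternary carbon, which also bears two methyl groups and a pyridine ring, attached at the ring carbon next to the ring nitrogen.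

Now the right side. C6-O3 rises to a double bond, so C6 and O3 end up as a new carbonyl group. C4-O9 drops to a single bond, so the aldehyde ends up as an alcohol, with the former H6 on C4 and the former H3 on O9. No bond to the pyridine ring or to the methyl groups changes in the drawing.

A drawing like this tells a chemist what goes where; the cost of getting there has to come from the calculation. A word on the numbers: what follows is electronic energy at B3LYP-D3(BJ)/def2-SVP in the gas phase wherever nothing else is named, with each barrier counted from the complex of the two partners. Likewise, bond orders are Wiberg bond orders in the IAO basis.

Start at the left of the drawing and walk along the path toward the right. Where on that walk does the transition state lie? The transition state comes at 48% of the stretch of the path in which the bonds change. Watch H6 and H3 here: 48% into the stretch of the path in which the bonds change, the electronic energy at B3LYP-D3(BJ)/def2-SVP in the gas phase stands at 30.8 kcal/mol above the complex of the two partners; H6-C4 is 1.33 Å long (bond order 0.47), H3-O9 is 1.20 Å long (0.43), H6-C6 is 1.34 Å long (0.46), O3-H3 is 1.18 Å long (0.44).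

How high is the climb for the two partners? The climb comes out as a barrier in electronic energy above the complex of the two partners at B3LYP-D3(BJ)/def2-SVP in the gas phase that comes to 30.8 kcal/mol. Beside it stands a barrier in electronic energy above the complex of the two partners at ωB97M-V/def2-TZVP//B3LYP-D3(BJ)/def2-SVP in the gas phase that comes to 35.4 kcal/mol.

How far have the four forming and breaking bonds come at that point? The four forming and breaking bonds have made 50% of their change in bond order at the transition state, on average: by that measure (under 40% early, over 60% late) it is central; where it lies on the way, in per cent of the stretch, is another measure. Do H6-C6 and O3-H3 change one after the other, or together? Along the path H6-C6 and O3-H3 change together. Along the path the bonds change in one stage.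

Turn then to H6 and H3 once more: 99% into the stretch of the path in which the bonds change, the electronic energy at B3LYP-D3(BJ)/def2-SVP in the gas phase stands at 12.8 kcal/mol above the complex of the two partners; H6-C4 is 1.11 Å long (bond order 0.88), H3-O9 is 0.98 Å long (0.78), H6-C6 is 1.91 Å long (0.06), O3-H3 is 1.70 Å long (0.09). At 99% of that stretch the path is not yet at its end: the energy there lies 6.8 kcal/mol above the minimum at the product end of the path. The calculation gives a reaction energy in electronic energy between the minima at the two ends of the path at B3LYP-D3(BJ)/def2-SVP in the gas phase that comes to 6.0 kcal/mol.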